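Start with what sits around the carbons that matter. In `C=[CH:2][C:6](N)(N)[C:3](C)=O`, C6 is a carbon with four neighbours and no hydrogen: two amino groups, C2 and C3. C2 is the inner carbon of a vinyl group, with a methylene end on one side and H2 attached. C3 is the carbonyl carbon of an acetyl group, so it carries a methyl group and a double bond to oxygen, and its remaining bond goes to C6.

The reaction as drawn is `C=[CH:2][C:6](N)(N)[C:3](C)=O>>C=[C:2]=[C:6](N)N.C[CH:3]=O`. Put the two sides next to each other and the bookkeeping is plain. The left side is one molecule and the right side is two: the allene `C=[C:2]=[C:6](N)N` and acetaldehyde `C[CH:3]=O`. Two bonds break, C2-H2 and C6-C3. One bond forms, C3-H2. C6-C2 rises to a double bond. The methylene end stays on C2, the amino groups stay on C6, and the methyl group and the oxygen stay on C3. No bond to either nitrogen changes, and the carbonyl stays a carbonyl. C3 has no hydrogen on the left side of the arrow and has one on the right. So H2 crosses from one end of the chain C2, C6, C3 to the other, and C3 leaves with it. At the transition state the reacting atoms C2, C6, C3 and H2 form a ring of four atoms.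

What would a chemist make of that from the drawing alone? The forecaster reasoned that a ring this small would push the barrier up. It reasoned that the two amino groups on C6 would pull the barrier back down, and it guessed a figure for the climb. The forecaster expected positive charge on C6 to be eased by the nitrogen lone pairs as C6-C3 stretched. It thought that C3 would take up the hydrogen only when the C6-C3 bond was nearly gone. The forecaster concluded that the carbon-carbon bond should loosen well before the hydrogen moved much, and that the path would run in two stages, with the hydrogen transfer second. Within that transfer, C2-H2 was expected to stretch well before C3-H2 gained strength. The forecaster argued that the step should cost energy, and that a transition state reached through so small a ring would look like the products and sit late.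

Now for the calculation. Unless something else is named, an energy here is an electronic energy at B3LYP-D3(BJ)/def2-SVP in the gas phase, and a barrier is counted from the minimum at the reactant end of the path. Charges are IAO charges and bond orders are Wiberg bond orders in the IAO basis. Three bonds are worth following here: the two that tie H2 to its carbons, and the C6-C3 bond that holds the two parts of the molecule to each other. Take a stop on the way up, with an eye on H2 and on C3. At 28% of the stretch of the path in which the bonds change the electronic energy at B3LYP-D3(BJ)/def2-SVP in the gas phase is 58.9 kcal/mol above the minimum at the reactant end of the path, with C3-H2 at 1.67 Å (bond order 0.09), C2-H2 at 1.12 Å (0.80), C6-C3 at 1.78 Å (0.70).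

Next comes the top of the climb. How high is it? The calculation gives a barrier of 89.3 kcal/mol in electronic energy above the minimum at the reactant end of the path at B3LYP-D3(BJ)/def2-SVP in the gas phase. Beside it stands a barrier of 92.7 kcal/mol in electronic energy above the minimum at the reactant end of the path at ωB97M-V/def2-TZVP//B3LYP-D3(BJ)/def2-SVP in the gas phase. On the height, the blind forecast of 50.0 kcal/mol for the barrier in electronic energy above the minimum at the reactant end of the path at B3LYP-D3(BJ)/def2-SVP in the gas phase came out 39.3 kcal/mol too low.

Where on the path does the top come? The transition state comes at 56% of the stretch of the path in which the bonds change. At the transition state, C2-H2 is further along than C6-C3. The blind forecast that the transition state would be late does not hold: judged by how far the bond changes have come, the transition state is central.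

Do the bonds change together or one after the other? A fair way to ask is to mark one place on the path for each bond. C2-H2 is half changed at 49% of the stretch of the path in which the bonds change, C3-H2 is half changed at 53% of that stretch, and C6-C3 is half changed at 56% of that stretch. By this measure, the forecast that C6-C3 would change ahead of the hydrogen transfer does not hold. The blind forecast that the path would run in two stages does not hold: along the path the bonds change in one stage. As for the sequence at the hydrogen, the forecast that C2-H2 would change before C3-H2 along the path stays open: the calculation does not settle it.

Now go on to the far side of the top and look at the same three bonds. At 96% of the stretch of the path in which the bonds change the electronic energy at B3LYP-D3(BJ)/def2-SVP in the gas phase is 58.6 kcal/mol above the minimum at the reactant end of the path, with C3-H2 at 1.12 Å (bond order 0.86), C2-H2 at 2.04 Å (0.01), C6-C3 at 2.27 Å (0.11). At 96% of that stretch the path is not yet at its end: the energy there lies 31.2 kcal/mol above the minimum at the product end of the path. The step carries a 27.4 kcal/mol reaction energy in electronic energy between the minima at the two ends of the path at B3LYP-D3(BJ)/def2-SVP in the gas phase.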